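Here is a note for your catalysis file. The organic partner is a dihydroquinazoline ketone, drawn free of the metal, with its side chain on the ring carbon beside the fused benzene: `CC(C)N1C(n2ccnc2)=Nc2ccccc2[C@H]1C[C:9](C)=[O:1].[FeH2:8]<-1<-2(<-[C-]#[O+])<-[NH:6](CC[P:7]1(C(C)C)C(C)C)CC[P:3]2(C(C)C)C(C)C>>CC(C)N1C(n2ccnc2)=Nc2ccccc2[C@H]1C[C@@H:9](C)[O-:1].[FeH+:8]<-1<-2(<-[C-]#[O+])<-[NH:6](CC[P:7]2(C(C)C)C(C)C)CC[P:3]1(C(C)C)C(C)C`. The step is the shift of a hydride from a pincer complex of iron to a carbonyl group, as far as the ion pair. Look first at the organic half: the ring carries an isopropyl group on one nitrogen and an imidazole on the amidine carbon, and a methylene group links the ring to C9, which also bears a methyl group and O1. The energies and geometries were taken from OrbMol v2, a neural network potential. Now turn to the iron half. The ligands on Fe8 at the start include carbon monoxide and an amine pincer with two diisopropylphosphino arms. Fe8 also carries H8a and H8b as hydrides, and N6 keeps its own hydrogen, H6. Those labels are the ones to follow, with C9-O1 as the group under attack. As drawn, C9-H8b forms, and Fe8-H8b breaks.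

The drawing leaves several questions open. Do the ketone and the iron complex stay apart at the start? Which spin state does iron take? How far has H8b travelled at the saddle, and does H6 stay on N6? Does H8b lose all contact with Fe8 at the end, and do the charged partners drift apart?

Take the setup first. All three points were computed with paired spins, as a singlet. The two drawn molecules form one complex at the start. No bond lengths are given for the start and the end, as too few were checked.

Then comes the saddle, where the action is. At the saddle point C9-H8b reads 1.62 Å, and Fe8-H8b stands at 1.67 Å in the transition structure. At the transition state N6-H6 comes to 1.02 Å, while O1···H6 reads 2.24 Å at the transition state. At the saddle point O1-C9 comes to 1.25 Å. Around iron, the other atoms give the frame: Fe8-H8a is 1.53 Å in the transition state. Fe8-P3 reads 2.20 Å in the transition state, and at the saddle point Fe8-P7 reads 2.22 Å.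

The drawn product puts a negative charge on O1 and a positive charge on Fe8, and C9 now carries the former H8b, O1, a methyl group and the methylene group. At the end H8b still bridges to Fe8, though the drawing shows no bond. At the end H6 is still on N6 and holds O1, and the two ions lie together as a pair.

OrbMol v2 imitates ωB97M-V/def2-TZVPD; a small network taught at that level on similar steps corrected its electronic energies. Now for the energy side of the step, read from its start. Values are gas-phase electronic energy, measured from the first minimum. The path passes through a saddle point 14.9 kcal/mol above the start. One conformer and arrangement of the partners was followed, and a lower one may exist. The step ends 11.0 kcal/mol above its start. The ion pair then faces a return barrier of 3.9 kcal/mol. Zero-point energy is not part of the electronic energies, while a hydrogen moves in this step. Keep one last point in mind when you file this. This is one step of the cycle, from a complex taken as already formed.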